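`Cl[c:9]1o[cH:6][cH:2][cH:8]1.F[B-](F)(F)/[O+]=C/[CH:1]=[CH:3]/C(F)(F)F`

Student: If I quote a barrier for this cycloaddition, how far does the number depend on the level at which it is evaluated?

Tutor: Start with the bonds. Two new bonds are made: C9-C3 forms and C6-C1 forms. No bond is broken outright. Inside the furan, C9-C8 drops to a single bond and C2-C6 drops to a single bond, while C8-C2 rises to a double bond. In the other molecule, C3-C1 drops to a single bond.

Now the molecules themselves. The diene is `Cl[c:9]1o[cH:6][cH:2][cH:8]1`, a five-membered ring whose oxygen lies between C9 and C6; C9 carries the chlorine. Its partner is `F[B-](F)(F)/[O+]=C/[CH:1]=[CH:3]/C(F)(F)F`, where C1 is attached to the carbon of the aldehyde group, whose oxygen holds the trifluoroborane unit, and C3 carries the trifluoromethyl group. The chlorine-bearing carbon therefore joins the carbon with the trifluoromethyl group, and the product is the oxygen-bridged bicycle `F[B-](F)(F)/[O+]=C/[C@@H:1]1[C@@H:6]2O[C@@:9](Cl)([CH:8]=[CH:2]2)[C@H:3]1C(F)(F)F`. At the saddle point the reacting atoms form a ring of six atoms, and the arrangement is exo, with the aldehyde carbonyl group s-trans to the C3-C1 double bond and with boron anti. The saddle point and the minima on both sides were optimised at B3LYP-D3(BJ)/def2-SVP; every other level is a single point on those structures.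

What is open, then? How high is the barrier at the geometry's own level? What do the other levels give for it? And how much energy does the step release at each of them?

A word on conventions before any energy: what follows is electronic energy at B3LYP-D3(BJ)/def2-SVP in the gas phase wherever nothing else is named, with each barrier counted from the separated molecules.

For the climb to the saddle point, with the saddle point and the minima on both sides kept as optimised at B3LYP-D3(BJ)/def2-SVP, the barrier in electronic energy above the separated molecules in the gas phase comes to 1.9 kcal/mol at B3LYP-D3(BJ)/def2-SVP, 1.5 kcal/mol at B3LYP-D3(BJ)/6-31G(d), 8.7 kcal/mol at B3LYP-D3(BJ)/def2-TZVP, 4.3 kcal/mol at PBE0-D3(BJ)/def2-TZVP and 7.3 kcal/mol at ωB97X-D/6-311+G(d,p).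

Next, the two sides of the reaction. The geometry's own level yields a reaction energy of -12.2 kcal/mol in electronic energy between the separate, relaxed molecules of the two sides at B3LYP-D3(BJ)/def2-SVP in the gas phase. Keeping the same functional, the calculation finds a reaction energy of -14.0 kcal/mol in electronic energy between the separate, relaxed molecules of the two sides at B3LYP-D3(BJ)/6-31G(d)//B3LYP-D3(BJ)/def2-SVP in the gas phase. Then comes a reaction energy of -5.8 kcal/mol in electronic energy between the separate, relaxed molecules of the two sides at B3LYP-D3(BJ)/def2-TZVP//B3LYP-D3(BJ)/def2-SVP in the gas phase. The next level in the series has a reaction energy of -15.8 kcal/mol in electronic energy between the separate, relaxed molecules of the two sides at PBE0-D3(BJ)/def2-TZVP//B3LYP-D3(BJ)/def2-SVP in the gas phase. The remaining one returns a reaction energy of -16.4 kcal/mol in electronic energy between the separate, relaxed molecules of the two sides at ωB97X-D/6-311+G(d,p)//B3LYP-D3(BJ)/def2-SVP in the gas phase.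

Now to your actual question, the shifts of the barrier, in the same order of levels. To begin, going from B3LYP-D3(BJ)/def2-SVP to B3LYP-D3(BJ)/6-31G(d)//B3LYP-D3(BJ)/def2-SVP, in electronic energy in the gas phase, moves the barrier, counted from the separated molecules, by 0.4 kcal/mol, which counts as about the same. Next, going from B3LYP-D3(BJ)/def2-SVP to B3LYP-D3(BJ)/def2-TZVP//B3LYP-D3(BJ)/def2-SVP, in electronic energy in the gas phase, raises the barrier, counted from the separated molecules, by 6.8 kcal/mol. With another functional, going from B3LYP-D3(BJ)/def2-SVP to PBE0-D3(BJ)/def2-TZVP//B3LYP-D3(BJ)/def2-SVP, in electronic energy in the gas phase, raises the barrier, counted from the separated molecules, by 2.4 kcal/mol. Finally, going from B3LYP-D3(BJ)/def2-SVP to ωB97X-D/6-311+G(d,p)//B3LYP-D3(BJ)/def2-SVP, in electronic energy in the gas phase, raises the barrier, counted from the separated molecules, by 5.4 kcal/mol.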